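Which bonds have to be made and broken in `C[N+:8](=[CH2:6])[N-:5]C(=O)C(F)(F)F.C1CC1[CH:7]=[CH2:3]>>C[N:8]1[CH2:6][C@H:7](C2CC2)[CH2:3][N:5]1C(=O)C(F)(F)F`?

The step drawn here, read from left to right, is a 1,3-dipolar cycloaddition of an azomethine imine to an alkene. C6-C7 and N5-C3 are the bonds to make. C6-N8 drops to a single bond, and C7-C3 drops to a single bond as well.

Now look at what carries those atoms. The azomethine imine is the molecule with the linked atoms C6, N8 and N5. C6 is a methylene carbon, double-bonded to N8. N8 carries the formal positive charge and a methyl group. N5 carries the formal negative charge and an acyl group, a carbonyl carbon that bears a trifluoromethyl group. The other molecule is an alkene with a terminal methylene, C3, double-bonded to C7, and C7 carries one hydrogen and a cyclopropyl group.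

The pairing of the ends is fixed by the drawing: the methylene end C6 of the azomethine imine joins the substituted alkene carbon C7, and the anionic nitrogen N5 joins the terminal methylene C3. The product is a neutral five-membered ring that runs N8, C6, C7, C3, N5 and back to N8. Both formal charges are gone, and N5 is now an amide nitrogen. C7 is a stereocentre of the product, drawn in one configuration. The transition state of this step has the exo shape, with cyclopropyl as the reference group on the alkene.

As its zero a barrier has the separated molecules; nothing was optimised in a solvent model: the gas-phase geometries are kept, and the energy in such a model is computed on them as they are; all barriers rest on electronic energies from B3LYP-D3(BJ)/def2-SVP. From the gas phase to a conductor-like polarizable continuum model of acetonitrile this step's barrier goes from 6.5 kcal/mol to 9.5 kcal/mol; that makes a shift of +3.0 kcal/mol. Taking the 221 counted steps of the class together, the shifts centre on a median of +3.0 kcal/mol, with eight of ten inside +1.4 kcal/mol to +5.1 kcal/mol; this step, itself counted, lies within that span. For a further step that belongs to this class, the class's rule gives that step's barrier in the conductor-like model of acetonitrile as the one in the gas phase plus 3.0 kcal/mol, the margin being 2.1 kcal/mol, the farthest that the span runs from its median; the margin tells how well the one medium's barrier can stand in for the other's, nothing on the continuum model's accuracy; the margin of this class is larger than half of its median shift (2.1 kcal/mol against 3.0 kcal/mol): in eight of ten counted steps the barrier shifts the same way, by +1.4 kcal/mol at one end and +5.1 kcal/mol at the other. For the step at hand, 6.5 kcal/mol plus 3.0 kcal/mol gives 9.5 kcal/mol, the very value computed in the conductor-like model of acetonitrile, to the tenth; with nothing added the gap would be 3.0 kcal/mol.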